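The left side of `C[S@@:8](=[O:1])[CH2:2][CH2:9]c1ccccc1F>>C[S:8][OH:1].Fc1ccccc1[CH:9]=[CH2:2]` is one molecule, `C[S@@:8](=[O:1])[CH2:2][CH2:9]c1ccccc1F`, and its reacting atoms lie along one chain. S8 bears a methyl group, the oxygen O1 and the methylene carbon C2; C2 is bonded to C9, and C9 bears H9, a further hydrogen and a phenyl ring with a fluorine on the ring carbon next to the point of attachment. As drawn, from left to right, this step is a sulfoxide syn elimination. S8 is drawn as a stereocentre on this side. The right side holds two molecules. One is `C[S:8][OH:1]`, methanesulfenic acid, in which S8 bears the methyl group and a single bond to O1, and O1 bears the former H9. The other is `Fc1ccccc1[CH:9]=[CH2:2]`, a fluorostyrene, in which C9 bears one hydrogen and the fluorinated ring, and C2 is a terminal methylene end. H9-O1 is the new bond on the product side. H9-C9 and C2-S8 are gone, and H9 passes from C9 to O1. C9-C2 rises to a double bond. The sulfur-oxygen bond is drawn double on the left and single on the right, and S8 is no stereocentre on the right.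

The comparison is of electronic energies in the gas phase; the geometries come from B3LYP-D3(BJ)/def2-SVP and stay the same at both levels; each reaction energy is taken between the separate, relaxed molecules of the two sides. From M06-2X/def2-TZVP to ωB97M-V/def2-TZVP this step's reaction energy goes from 16.9 kcal/mol to 19.1 kcal/mol; that is a shift of +2.2 kcal/mol. Within the class, over 87 counted steps, the median shift is +1.9 kcal/mol and eight of ten fall between +1.5 kcal/mol and +2.3 kcal/mol; this step, one of those counted, lies inside that span. Given a further step of the class, the class's rule gives its reaction energy at ωB97M-V/def2-TZVP as the one at M06-2X/def2-TZVP plus 1.9 kcal/mol, allowing 0.4 kcal/mol (how far the span above reaches from its median); that margin is on the change of level alone. On this step: 16.9 kcal/mol plus 1.9 kcal/mol gives 18.8 kcal/mol, against 19.1 kcal/mol at ωB97M-V/def2-TZVP; the difference, 0.3 kcal/mol, is inside the margin.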